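Draw the two rings side by side, `C[C:1]1=[C:7](C)[CH2:5][N:8]=[N:6][CH2:2]1` and `C[C:1]1=[C:7](F)[CH2:5][N:8]=[N:6][CH2:2]1`. Each is a ring of six atoms with one carbon-carbon double bond and one nitrogen-nitrogen double bond. C1 carries a methyl group in both. C7, the other alkene carbon, carries a second methyl group in one member and a fluorine in the other, and that is the whole change. The methylene carbons C2 and C5 each hold one nitrogen of the ring. Written with labels, the methyl member's reaction is `C[C:1]1=[C:7](C)[CH2:5][N:8]=[N:6][CH2:2]1>>C[C:1]([C:7](C)=[CH2:5])=[CH2:2].[N:8]#[N:6]`. C2-N6 and C5-N8 break, and dinitrogen leaves. C1-C2 and C5-C7 rise to double bonds, N6-N8 rises to a triple bond, and C7-C1 drops to a single bond. The varied group therefore stands on a carbon whose own bonds change, right beside C5, the end of a breaking bond.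

From these structures the forecaster reasoned that a methyl group would sit comfortably on a carbon of the new diene. It reasoned that fluorine would resist the spreading of the double bonds over C7 and would offer no relief as the ring opened. The forecaster expected the departure of dinitrogen to supply the same driving force in both members. The forecaster expected the methyl member to have the lower barrier and guessed a figure for the gap.

The level is ωB97M-V/def2-TZVP//B3LYP-D3(BJ)/def2-SVP in the gas phase and the energies are given in electronic energy, unless something else is named; a barrier is counted from the reactant at its lowest located minimum. As for the two barriers in the calculation, the blind forecast that the methyl member would have the lower barrier does not hold: the barrier in electronic energy above the reactant at its lowest located minimum at ωB97M-V/def2-TZVP//B3LYP-D3(BJ)/def2-SVP in the gas phase for the methyl member, 15.0 kcal/mol, is higher than that for the fluoro member, 13.7 kcal/mol. The blind forecast of 1.5 kcal/mol for the gap by which the methyl member would lie below the other, both barriers taken in electronic energy above the reactant at its lowest located minimum at ωB97M-V/def2-TZVP//B3LYP-D3(BJ)/def2-SVP in the gas phase, came out 2.8 kcal/mol too large. Set side by side, the barrier in electronic energy above the reactant at its lowest located minimum at ωB97M-V/def2-TZVP//B3LYP-D3(BJ)/def2-SVP in the gas phase of the methyl member lies 1.3 kcal/mol above that of the fluoro member.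

Now to the transition states. The varied group stands on C7, and C5 is its neighbour. The bond to ask about next is C5-N8. C5-N8 at the transition state of the methyl member, 1.83 Å, is shorter than that bond at the transition state of the fluoro member, 1.88 Å. Inside the methyl member, C5-N8 at the transition state of the methyl member, 1.83 Å, and C2-N6, 1.83 Å, are about the same. Inside the fluoro member, C2-N6 at the transition state of the fluoro member, 1.80 Å, is shorter than C5-N8, 1.88 Å.

How far has each breaking bond come? By bond order is meant the Wiberg bond order in the IAO basis, at B3LYP-D3(BJ)/def2-SVP. C5-N8 and C2-N6 are about equally far along at the transition state of the methyl member. In the other ring, at the transition state of the fluoro member, C5-N8 and C2-N6 are about equally far along. The two members are about the same in the share of its change in bond order that C5-N8 has made and the share of its change in bond order that C2-N6 has made, all at the transition state. On the place of the saddle point along the path, the transition state is early in both members.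

The step ends in the open diene and dinitrogen, and the reaction energy in electronic energy between the separate, relaxed molecules of the two sides at ωB97M-V/def2-TZVP//B3LYP-D3(BJ)/def2-SVP in the gas phase for the methyl member, -36.0 kcal/mol, is higher than that for the fluoro member, -38.9 kcal/mol. For comparison, the barrier in electronic energy above the reactant at its lowest located minimum at B3LYP-D3(BJ)/def2-SVP in the gas phase for the methyl member, 12.0 kcal/mol, is higher than that for the fluoro member, 10.7 kcal/mol.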